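At the reactant end of the path, before any bond has started to change, the whole system is one neutral molecule, and this is the step as drawn: `Clc1ccc(C/[CH:3]=[O+:2]/[BH3-:9])cc1>>Clc1ccc(C[CH2:3][O:2][BH2:9])cc1`.

The step drawn here, read from left to right, is a hydride shift from boron to carbon in the Lewis adduct of a borane and a carbonyl compound.

Take the left side atom by atom. The carbonyl carbon is C3 and the carbonyl oxygen is O2, and the two are drawn with a double bond. O2 carries a formal plus charge. The boron is B9, attached to O2 by a single line, and it carries a formal minus charge. B9 holds three hydrogens, and one of them is named H9: that is the hydrogen that moves. C3 carries one hydrogen of its own, so the carbonyl partner is an aldehyde. The other group on C3 is a methylene group, and that methylene links C3 to a benzene ring. The ring bears a chlorine atom para to the chain. The methylene group, the ring and the chlorine appear unchanged on the right side of the scheme.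

Now the bonds. H9-C3 forms. B9-H9 breaks. C3-O2 drops to a single bond. B9 and O2 are joined by a single line in both drawings. B9 and C3 are both attached to O2, so H9 travels between two neighbours of the same oxygen. Nothing enters the molecule and nothing leaves it.

On the right side, C3 carries the former H9, the hydrogen it had from the start, and the methylene group. The chain therefore reads as two methylene groups in a row, running from the benzene ring to O2. O2 has single bonds to C3 and to B9. B9 holds the two hydrogens that remain to it, and both formal charges are gone. Read as a scheme, the aldehyde carbon ends as a methylene carbon bound to oxygen, and the oxygen keeps its boron.

Energies are electronic, at B3LYP-D3(BJ)/def2-SVP in the gas phase, counted from the minimum at the reactant end of the path; how far a bond has come means the share made of its change in Wiberg bond order between the path's two ends.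

The step has a barrier of 15.5 kcal/mol and a reaction energy of -38.5 kcal/mol.

At the saddle point H9-C3 measures 2.11 Å (bond order 0.05) and B9-H9 measures 1.24 Å (bond order 0.89).

There the two forming and breaking bonds have come 6% of their way on the mean; in its class, 85 steps computed alike, the median is 10% and eight of ten lie between 4% and 14%: this step lies inside that span.

Up to a reaction energy of -37.5 kcal/mol, their median, these steps make up the more downhill half, with saddle points at a median of 12%; the other half at 10%: 2 points apart, the more downhill half the further along, but step by step the tie is weak (a correlation of -0.16 between reaction energy and progress; short of -0.50): in this class the two halves do not part clearly; this step is of the more downhill half.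

Three classes computed alike, in the order of their median reaction energies, each with that median and with the median of how far the bonds have come at its saddle points: this step's class, 85 steps: -37.5 kcal/mol, 10%; a propargyl Claisen-type [3,3]-sigmatropic rearrangement to an allene, 120 steps: -24.9 kcal/mol, 38%; a loss of dihydrogen from a five-membered ring (a 1,4-elimination across the ring), 159 steps: +9.0 kcal/mol, 47%.

In this step's class the bonds have come within 6 points of the class's median in eight of ten or more of the steps: so much to allow for on a next step of the class.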